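Both substrates are allyl vinyl ethers, and they differ in one group only. In `[CH2:2]=[CH:9][O:1][C@@H:6]([CH:5]=[CH2:3])C(F)(F)F` a trifluoromethyl group sits on C6, in `[CH2:2]=[CH:9][O:1][C@H:6]([CH:5]=[CH2:3])c1ccccc1` a phenyl group takes that place. C6 is a reacting atom itself: it is the carbon bonded to O1 and to the vinyl carbon C5. As drawn, O1-C6 breaks, C2-C3 forms, and the six reacting atoms make a ring, a chair in the two calculated transition states. The trifluoromethyl case written out is `FC(F)(F)[C@@H:6]([O:1][CH:9]=[CH2:2])[CH:5]=[CH2:3]>>FC(F)(F)/[CH:6]=[CH:5]\[CH2:3][CH2:2][CH:9]=[O:1]`.

From the structures, the forecaster reasoned that C6 would take on some positive character as its bond to oxygen gives way. The forecaster thought that a phenyl group would spread that charge and would begin to conjugate with the double bond growing next to it. A trifluoromethyl group, it reasoned, would resist any such charge and should push the transition state up. The forecaster expected the two effects to add in one direction and to leave a clear gap.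

A word on the energies: barriers are counted from the reactant at its lowest located minimum; unless something else is named they are given in electronic energy, in the gas phase, at M06-2X/def2-TZVP//B3LYP-D3(BJ)/def2-SVP. At this level of theory, the barrier of the trifluoromethyl member and that of the phenyl member lie 0.5 kcal/mol apart, which counts as about the same. On the question of which substrate goes over the hill with less effort: the forecast that the phenyl member would have the lower barrier does not hold: the barrier for the phenyl member, 32.6 kcal/mol, and that for the trifluoromethyl member, 33.1 kcal/mol, are about the same. On the size of the difference: the forecast of 4.0 kcal/mol for the gap by which the phenyl member would lie below the other came out 3.5 kcal/mol too large.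

Now the transition states themselves; the charges are IAO charges and the bond orders are of Wiberg's kind, in the IAO basis, at B3LYP-D3(BJ)/def2-SVP. The group stands on C6. The charge there is the natural thing to ask about, and the calculation finds that the charge on C6 at the transition state of the phenyl member, 0.01 e, is more positive than that at the transition state of the trifluoromethyl member, -0.04 e. Its partner in the breaking bond is O1, where the charge on O1 at the transition state of the phenyl member, -0.44 e, is more negative than that at the transition state of the trifluoromethyl member, -0.41 e. For the new carbon-carbon bond at the other end of the ring, the share of its change in bond order that C2-C3 has made at the transition state of the trifluoromethyl member, 33%, is larger than that at the transition state of the phenyl member, 27%. Within the phenyl substrate, at the transition state of the phenyl member, C2-C3 is less advanced than O1-C6. For the remaining quantities the calculation finds that the two members are about the same in the share of its change in bond order that O1-C6 has made, the charge on C2 and the charge on C3, all at the transition state. As for the place of the saddle point along the path, the transition state is central in both members.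

Where the step ends is the next question, and this level gives that the reaction energy in electronic energy between the separate, relaxed molecules of the two sides at M06-2X/def2-TZVP//B3LYP-D3(BJ)/def2-SVP in the gas phase for the trifluoromethyl member, -17.7 kcal/mol, is lower than that for the phenyl member, -16.3 kcal/mol. With the energies taken at the level of the geometries, the barrier at B3LYP-D3(BJ)/def2-SVP for the trifluoromethyl member, 26.6 kcal/mol, is higher than that for the phenyl member, 25.5 kcal/mol.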